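Which bonds have to be made and broken in `CC[N+:3](=[CH2:8])[O-:9].C[N:7]=[CH2:1]>>CC[N:3]1[CH2:8][CH2:1][N:7](C)[O:9]1`, and what does the calculation say of this step?

Two bonds have to be made, C8-C1 and O9-N7, and none has to be broken: the double bonds C8-N3 and C1-N7 each drop to a single bond. As drawn, from left to right, this step is a 1,3-dipolar cycloaddition of a nitrone to an imine. This way round is one of two ways in which these two partners could add; calculation alone does not settle which way such partners take in an experiment. Take the left side of the arrow. The nitrone `[CH2:8]=[N+:3]([O-:9])CC` has a formal positive charge on its nitrogen N3, which bears an ethyl group, the methylene end C8 and the oxygen O9, and O9 has a formal negative charge. The imine `[CH2:1]=[N:7]C` has a methylene end, C1, doubly bonded to N7, and N7 bears a methyl group. C8 and C1 carry only hydrogens beyond these bonds. On the right side stands a single molecule, `CC[N:3]1[CH2:8][CH2:1][N:7](C)[O:9]1`, a saturated ring of five atoms in the order N3, C8, C1, N7, O9, with no formal charges.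

A reaction energy is the difference between the separate, relaxed molecules of the two sides; electronic energies in the gas phase are used throughout; the two levels differ in how the energy is computed, not in the structures: the geometries are those of B3LYP-D3(BJ)/def2-SVP. This step's reaction energy reads -0.1 kcal/mol at B3LYP-D3(BJ)/def2-SVP and -3.0 kcal/mol at ωB97M-V/def2-TZVP; that is a shift of -2.9 kcal/mol. Among the 73 steps counted for this class, the same change of level shifts the reaction energy by -2.9 kcal/mol in the median, by -5.4 kcal/mol to -1.5 kcal/mol in eight of ten; not among those counted, this step lies inside that span. Given a further step of the class, its reaction energy at B3LYP-D3(BJ)/def2-SVP less 2.9 kcal/mol stands for the one at ωB97M-V/def2-TZVP; 2.5 kcal/mol is the margin, that span's farthest reach from its median; the margin is on the shift between the two levels alone, not on how accurate either level is. On this step -0.1 kcal/mol less 2.9 kcal/mol gives -3.0 kcal/mol, which is the value computed at ωB97M-V/def2-TZVP to the tenth.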